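`O=C(C(F)(F)F)[C:7]#[N+:3][S-:6].CC/[CH:5]=[CH:9]/C=O`

Start with what sits on the atoms that react. In the nitrile sulfide, C7 carries a carbonyl group, and that carbonyl carries a trifluoromethyl group. C7 is joined to N3 by a triple bond, and N3 is joined to S6. The drawing puts a formal positive charge on N3 and a formal negative charge on S6. In the alkene, C5 carries an ethyl group and a hydrogen, while C9 carries an aldehyde group and a hydrogen.

The reaction as drawn is `O=C(C(F)(F)F)[C:7]#[N+:3][S-:6].CC/[CH:5]=[CH:9]/C=O>>CC[C@@H:5]1[S:6][N:3]=[C:7](C(=O)C(F)(F)F)[C@H:9]1C=O`. The step drawn here, read from left to right, is a 1,3-dipolar cycloaddition of a nitrile sulfide to an alkene.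

Read across the arrow, two bonds form: C7-C9 and S6-C5. C9-C5 drops to a single bond. C7-N3 is drawn triple on the left and double on the right. The drawn product holds a five-membered ring. That ring runs C5, S6, N3, C7, C9 and back to C5. S6 ends up bonded to N3 and C5, and C7 ends up bonded to N3, C9 and the carbonyl carbon. The aldehyde group stays on C9, the ethyl group stays on C5, and the drawing of the product carries no formal charges.

Energies are given in electronic energy at B3LYP-D3(BJ)/def2-SVP in the gas phase, unless something else is named, and a barrier is counted from the complex of the two partners. Bond orders are Wiberg bond orders in the IAO basis and charges are IAO charges.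

The atoms to watch are C7 and C9 on one side, S6 and C5 on the other. 26% into the stretch of the path in which the bonds change, the electronic energy at B3LYP-D3(BJ)/def2-SVP in the gas phase stands at 10.1 kcal/mol above the complex of the two partners; C7-C9 is 2.37 Å long (bond order 0.16), S6-C5 is 2.95 Å long (0.15).

Where does the transition state lie? The transition state lies at 32% of the stretch of the path in which the bonds change. Judged by how far the bond changes have come, the transition state is early.

How high is that transition state? The climb comes out as a 10.3 kcal/mol barrier in electronic energy above the complex of the two partners at B3LYP-D3(BJ)/def2-SVP in the gas phase. A second level of theory gives an 11.8 kcal/mol barrier in electronic energy above the complex of the two partners at ωB97M-V/def2-TZVP//B3LYP-D3(BJ)/def2-SVP in the gas phase. The path runs in one stage.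

What do C7-C9 and S6-C5 look like at a point past the transition state? 77% into the stretch of the path in which the bonds change, the electronic energy at B3LYP-D3(BJ)/def2-SVP in the gas phase stands at 13.8 kcal/mol below the complex of the two partners; C7-C9 is 1.62 Å long (bond order 0.88), S6-C5 is 2.43 Å long (0.72). At 77% of that stretch the path is not yet at its end: the energy there lies 23.4 kcal/mol above the minimum at the product end of the path. The calculation gives a reaction energy in electronic energy between the minima at the two ends of the path at B3LYP-D3(BJ)/def2-SVP in the gas phase that comes to -37.2 kcal/mol. B3LYP-D3(BJ)/def2-SVP puts this step's reaction energy too high: on the same geometries ωB97M-V/def2-TZVP gives -50.0 kcal/mol.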